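In `CCC/[CH:3]=[S+:4]/[O-:2]` a propyl group sits on C3, and C3 is double-bonded to S4. S4 carries the formal plus charge and holds O2, which carries the formal minus charge. C3, S4 and O2 are the three atoms of a sulfine, with carbon at one end and oxygen at the other. `C[C:9]#[C:1]Br` is an alkyne with two different ends: a methyl group on C9 and a bromine on C1.

Each end of the three-atom unit has to bond to one alkyne carbon, and there are two ways to pair them. On the bromo-bearing carbon at oxygen path, C3-C9 forms and O2-C1 forms, giving `CCC[C@@H:3]1[S:4][O:2][C:1](Br)=[C:9]1C`. Bromine then stands on the ring carbon attached to oxygen. On the bromo-bearing carbon at carbon path, C3-C1 forms and O2-C9 forms, giving `CCC[C@@H:3]1[S:4][O:2][C:9](C)=[C:1]1Br`, with methyl and bromine swapped. Both products are five-membered rings with S4 and O2 adjacent and the propyl group still on C3. In both, C3-S4 drops to a single bond, and the triple bond between C1 and C9 becomes the ring double bond.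

The forecaster reasoned that C3 would be the nucleophilic end of the dipole, probably a mistake, as in a sulfine that end is usually the oxygen. It reasoned that bromine would polarize the triple bond and make C1 the carbon a nucleophile prefers, probably another mistake, as nucleophiles usually add to such an alkyne at the carbon away from bromine. The methyl group on C9 should push electron density the other way. On those premises, pairing C3 with C1 should bring the nucleophilic end onto the more electrophilic alkyne carbon. The forecaster thought that O2 on C9 would suit the developing cationic character beside the methyl group. The reverse pairing would send C3 to the supposedly less electrophilic C9, and it would leave O2 on C1, where two electronegative groups should compete. The forecaster expected that the bromo-bearing carbon at carbon path would have the lower barrier, and it guessed a size for the gap as well.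

Energies are given in electronic energy at ωB97M-V/def2-TZVP//B3LYP-D3(BJ)/def2-SVP in the gas phase, unless something else is named, and a barrier is counted from the separated molecules. The blind forecast that the bromo-bearing carbon at carbon path would have the lower barrier holds: the barrier in electronic energy above the separated molecules at ωB97M-V/def2-TZVP//B3LYP-D3(BJ)/def2-SVP in the gas phase on the bromo-bearing carbon at carbon path, 19.9 kcal/mol, is lower than that on the bromo-bearing carbon at oxygen path, 23.8 kcal/mol. As for the size of the separation, the blind forecast of 2.5 kcal/mol for the gap by which the bromo-bearing carbon at carbon path would lie below the other, both barriers taken in electronic energy above the separated molecules at ωB97M-V/def2-TZVP//B3LYP-D3(BJ)/def2-SVP in the gas phase, came out 1.4 kcal/mol too small, which counts as a hit.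

Now the saddle points, where the reacting atoms form a ring of five atoms on both paths. For what comes next, the bond orders are of Wiberg's kind, in the IAO basis, at B3LYP-D3(BJ)/def2-SVP. Take the pairing of C3 with C9 to begin with. The optimised structure has C3-C9 at 2.31 Å and O2-C1 at 2.13 Å at the transition state of the bromo-bearing carbon at oxygen path and a synchronicity of 0.93 at the transition state of the bromo-bearing carbon at oxygen path. The two forming bonds have made 29% of their change in bond order on average at the transition state of the bromo-bearing carbon at oxygen path.

Now the pairing of C3 with C1. Here the optimised structure has C3-C1 at 2.28 Å and O2-C9 at 2.21 Å at the transition state of the bromo-bearing carbon at carbon path and a synchronicity of 0.88 at the transition state of the bromo-bearing carbon at carbon path. The two forming bonds have made 27% of their change in bond order on average at the transition state of the bromo-bearing carbon at carbon path.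

Setting the two saddle points side by side, the mean share of their change in bond order that the two forming bonds have made at the transition state of the bromo-bearing carbon at oxygen path, 29%, and that at the transition state of the bromo-bearing carbon at carbon path, 27%, are about the same. On their place along the way, the transition state is early in both paths.

Back to the energies. The barrier in electronic energy above the separated molecules at ωB97M-V/def2-TZVP//B3LYP-D3(BJ)/def2-SVP in the gas phase of the bromo-bearing carbon at carbon path lies 3.9 kcal/mol below that of the bromo-bearing carbon at oxygen path. On these barriers, the bromo-bearing carbon at carbon path is favoured over the bromo-bearing carbon at oxygen path, of the paths computed. The two products come out apart as well: the reaction energy in electronic energy between the separate, relaxed molecules of the two sides at ωB97M-V/def2-TZVP//B3LYP-D3(BJ)/def2-SVP in the gas phase on the bromo-bearing carbon at oxygen path, -55.2 kcal/mol, is higher than that on the bromo-bearing carbon at carbon path, -59.1 kcal/mol. Finally, the barrier in electronic energy above the separated molecules at B3LYP-D3(BJ)/def2-SVP in the gas phase on the bromo-bearing carbon at oxygen path, 14.3 kcal/mol, is higher than that on the bromo-bearing carbon at carbon path, 9.7 kcal/mol.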